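`COC(=O)C[N:3]=[N+:9]=[N-:5].CO[C:8](C)=[CH2:7]>>COC(=O)C[N:3]1[N:9]=[N:5][CH2:7][C@@:8]1(C)OC`

`COC(=O)C[N:3]=[N+:9]=[N-:5].C[C:8](C)=[CH2:7]>>COC(=O)C[N:3]1[N:9]=[N:5][CH2:7][C:8]1(C)C`

The two reactions drawn here belong to one class: read from left to right, each is a 1,3-dipolar cycloaddition of an azide to an alkene.

The azide is the same in both reactions: methyl azidoacetate, a methyl ester whose methylene carbon carries the nitrogen chain N3, N9, N5, with N3 on that carbon and N5 at the free end. The alkene keeps one frame as well: a terminal methylene, C7, double-bonded to C8, and C8 carries one methyl group. In both the methoxy member and the methyl member, two bonds form, N3-C8 and N5-C7, and no bond breaks outright. C8-C7 drops to a single bond, and N3-N9 drops to a single bond too. The one change sits directly on C8, an atom that gains a bond: the methoxy member has a methoxy group there, attached through its oxygen, and the methyl member has a second methyl group, which makes its alkene isobutene. Each product is a five-membered ring of N3, N9, N5, C7 and C8, with a double bond drawn between N9 and N5 and the ester side chain on N3. In the methoxy member's product, C8 bears four different groups and is a stereocentre; in the methyl member's product, C8 bears two methyl groups and is none.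

The numbers compared are electronic energies in the gas phase; gaps of 1.0 kcal/mol or less are left uncalled; either member's barrier starts from the separated molecules; both levels use one set of geometries, optimised at B3LYP-D3(BJ)/def2-SVP.

The barriers at B3LYP-D3(BJ)/def2-SVP are 11.9 kcal/mol for the methoxy member and 13.4 kcal/mol for the methyl member: the two lie 1.5 kcal/mol apart, and the methoxy member has the lower barrier.

At ωB97M-V/def2-TZVP, the methoxy member has a barrier of 19.4 kcal/mol and the methyl member one of 20.2 kcal/mol: 0.8 kcal/mol apart, and so too close to call.

The change from B3LYP-D3(BJ)/def2-SVP to ωB97M-V/def2-TZVP moves the methoxy member's barrier by +7.5 kcal/mol and the methyl member's by +6.8 kcal/mol; taken as the methyl member's barrier less the methoxy member's, the gap is +1.5 kcal/mol at B3LYP-D3(BJ)/def2-SVP and +0.8 kcal/mol at ωB97M-V/def2-TZVP, a move of 0.7 kcal/mol.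

Among 648 counted pairs that 640 reactions of the class form, by size, the median move is 6.3 kcal/mol for a barrier and 0.4 kcal/mol for a gap, and eight gaps of ten move by 0.8 kcal/mol or less; of the 382 pairs whose gap is called at B3LYP-D3(BJ)/def2-SVP, the order at ωB97M-V/def2-TZVP is the same in 328, the reverse in none and too close to call in 54; this pair is among those counted.

With a further pair of the class in view, the gap at ωB97M-V/def2-TZVP is estimated as the gap at B3LYP-D3(BJ)/def2-SVP, plus or minus 0.8 kcal/mol in eight cases of ten; a barrier by itself moves by 6.3 kcal/mol in the median, at least twice as far as a gap (0.4 kcal/mol); the 0.8 kcal/mol comes from the spread of the gaps' moves and says nothing of the error of either level.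

The gap of this pair moves by 0.7 kcal/mol, which lies within the 0.8 kcal/mol that covers eight cases of ten; the pair's order, called at B3LYP-D3(BJ)/def2-SVP, comes too close to call at ωB97M-V/def2-TZVP.

How often such an estimate holds was counted on some computed cases of the class; for further cases it may hold less often.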